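The forecaster saw only the structures, the bonds that change, the level and the medium, and saw no number of the calculation. The step as drawn is `C[n:2]1[n:4][c:5](-c2ccccc2)[o:6][c:1]1=O>>C[N-:2][N+:4]#[C:5]c1ccccc1.O=[C:1]=[O:6]`. The step drawn here, read from left to right, is a loss of carbon dioxide from a 1,3,4-oxadiazol-2(3H)-one to a nitrile imine. The reactant `C[n:2]1[n:4][c:5](-c2ccccc2)[o:6][c:1]1=O` is a five-membered ring of C1, N2, N4, C5 and O6. The methyl group stands on N2, the phenyl group stands on C5, and C1 carries an oxygen outside the ring. As drawn, C5-O6 and N2-C1 break and no new bond forms. The products are `C[N-:2][N+:4]#[C:5]c1ccccc1` and `O=[C:1]=[O:6]`. In `C[N-:2][N+:4]#[C:5]c1ccccc1` a triple bond joins C5 and N4, N4 bears a formal positive charge and N2 bears a formal negative charge. C1 and O6 end up in `O=C=O`. What do the two breaking bonds look like at the saddle point, and how high does it stand?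

The forecaster expected the phenyl group on C5 to stabilize a developing cation there. The forecaster reasoned that C5-O6 should therefore break more at the transition state. The forecaster argued that the lone pair of N2 would give N2-C1 strong amide-like character, and that this bond would resist stretching. C5-O6 should be strongly extended at the transition state, and N2-C1 should be stretched moderately and stay the shorter of the two. The forecaster reasoned that the loss of ring delocalization would cost energy, and that breaking two bonds at once would cost more. The forming triple bond and the release of carbon dioxide should repay only part of that cost. The forecaster concluded that the transition state would be central.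

In the calculation the ring has a C5-O6 distance of 1.36 Å at the reactant end of the path, and it opens to a C5-O6 distance of 2.48 Å at the transition state. The forecast of 2.05 Å for C5-O6 came out 0.43 Å too short. The other breaking bond shows an N2-C1 distance of 1.37 Å at the reactant end of the path, then an N2-C1 distance of 1.66 Å at the transition state. The forecast of 1.72 Å for N2-C1 came out 0.06 Å too long, which counts as a hit.

Bond orders come next. Bond orders are Wiberg bond orders in the IAO basis and charges are IAO charges, at B3LYP-D3(BJ)/def2-SVP. The ring there holds C5-O6 with a bond order of 0.11 at the transition state and N2-C1 with a bond order of 0.62. Alongside them stand C5-N4 with a bond order of 2.22, C1-O6 with a bond order of 1.58 and N4-N2 with a bond order of 1.26. The computed charges place a charge of -0.31 e on O6 at the reactant end of the path, then a charge of -0.53 e on O6 at the transition state. Beside these stand a charge of -0.06 e on N2 at the reactant end of the path, then a charge of -0.13 e on N2 at the transition state. Progress along the path can also be put in figures. C5-O6 has made 90% of its change in bond order, and N2-C1 has made 47% of its change in bond order. The two breaking bonds have made 69% of their change in bond order on average, with a synchronicity of 0.69 at the transition state. Along the path C5-O6 changes before N2-C1. On the position of the saddle point: the blind forecast that the transition state would be central does not hold: this is a late transition state.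

The energies remain. Barriers are counted from the minimum at the reactant end of the path; unless something else is named they are given in electronic energy, in the gas phase, at ωB97M-V/def2-TZVP//B3LYP-D3(BJ)/def2-SVP. The step carries a 49.2 kcal/mol reaction energy in electronic energy between the minima at the two ends of the path at ωB97M-V/def2-TZVP//B3LYP-D3(BJ)/def2-SVP in the gas phase. Turning to the medium, going from the gas phase to a conductor-like polarizable continuum model of acetonitrile at B3LYP-D3(BJ)/def2-SVP, in electronic energy, lowers the barrier, counted from the minimum at the reactant end of the path, by 3.9 kcal/mol. For the second solvent, going from the gas phase to a conductor-like polarizable continuum model of toluene at B3LYP-D3(BJ)/def2-SVP, in electronic energy, lowers the barrier, counted from the minimum at the reactant end of the path, by 2.0 kcal/mol. Keeping the structures of the saddle point and of the minima on both sides as B3LYP-D3(BJ)/def2-SVP gave them, the barrier in electronic energy above the minimum at the reactant end of the path in the gas phase is 54.6 kcal/mol at B3LYP-D3(BJ)/def2-SVP, 58.4 kcal/mol at M06-2X/6-311+G(d,p), 61.8 kcal/mol at ωB97X-D/def2-SVP, 59.4 kcal/mol at ωB97X-D/def2-TZVP and 60.6 kcal/mol at ωB97M-V/def2-TZVP. The blind forecast of 41.0 kcal/mol for the barrier in electronic energy above the minimum at the reactant end of the path at ωB97M-V/def2-TZVP//B3LYP-D3(BJ)/def2-SVP in the gas phase came out 19.6 kcal/mol too low.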